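The 3,5-difluorophenyl member: `CC(C)(C)[S@:1](=[O:2])[S:8][CH2:5]c1cc(F)cc(F)c1>>CC(C)(C)[S:1][OH:2].Fc1cc(F)cc([CH:5]=[S:8])c1`

The 2-furyl member: `CC(C)(C)[S@:1](=[O:2])[S:8][CH2:5]c1ccco1>>CC(C)(C)[S:1][OH:2].c1coc([CH:5]=[S:8])c1`

One class holds both reactions shown: taken from left to right as drawn, either one is a syn elimination of a thiosulfinate over five centres, giving a thiocarbonyl compound and a sulfenic acid.

One group is swapped and that's the whole change between the two: the 3,5-difluorophenyl member has a 3,5-difluorophenyl ring on C5, the 2-furyl member a 2-furyl ring on C5. Left-hand side, both members: one molecule, the thiosulfinate. S1 carries the tert-butyl group, is double-bonded to O2 and singly bonded to S8. S8 is attached to C5, a methylene carbon with two hydrogens, one of them named H5, and the swapped group.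

Right-hand side, both members: two molecules. One is the sulfenic acid, where O2 bears the former H5 and S1 keeps only its tert-butyl group and O2; this molecule is identical for the two members. The other is the thiocarbonyl compound, where C5 is double-bonded to S8 and has one hydrogen left beside the swapped group.

Bond bookkeeping, identical for both members: H5-O2 is a new bond. H5-C5 breaks and S8-S1 breaks. C5-S8 rises to a double bond. S1-O2 drops to a single bond.

Position of the group: on both sides of each reaction it is bonded directly to C5, one of the atoms whose bonds change. Its two fluorines, or its ring oxygen, lie further off.

The level B3LYP-D3(BJ)/def2-SVP and the gas phase are common to the four reaction energies; a reaction energy is, for both members, the difference between the separate, relaxed molecules of the two sides, left-hand side subtracted from right-hand side; reaction energies are ranked with their signs, the more negative being the lower, and not ranked at 1.0 kcal/mol or less apart; reactants and products keep the structures optimised at B3LYP-D3(BJ)/def2-SVP, where their harmonic frequencies are computed as well; zero-point correction means adding, for each molecule, the energy that its harmonic vibrations keep at absolute zero.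

In electronic energy the reaction energy of the 3,5-difluorophenyl member is 15.4 kcal/mol and that of the 2-furyl member 11.5 kcal/mol: a difference of 3.9 kcal/mol, and the 2-furyl member lies lower.

The 3,5-difluorophenyl member's reaction energy in the zero-point-corrected energy amounts to 13.6 kcal/mol, the 2-furyl member's to 9.8 kcal/mol: a difference of 3.8 kcal/mol, and the 2-furyl member lies lower.

On paper, the 2-furyl member's reaction forwards and the 3,5-difluorophenyl member's backwards add up to an exchange, whose energy is the 2-furyl member's reaction energy less the 3,5-difluorophenyl member's.

From electronic energy to the zero-point-corrected energy, -1.8 kcal/mol is the shift of the 3,5-difluorophenyl member's reaction energy and -1.7 kcal/mol that of the 2-furyl member's; the difference between the two changes by 0.1 kcal/mol, from -3.9 kcal/mol to -3.8 kcal/mol.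

In this class, where 82 pairs of 64 reactions are counted, a reaction energy shifts by 2.6 kcal/mol in the median, a difference by 0.1 kcal/mol (sizes only); eight in ten differences change by 0.3 kcal/mol at most; 65 pairs can be ranked in electronic energy, and in the zero-point-corrected energy the ranking is unchanged in 63, reversed in none and lost, as too close, in 2; the pairs counted for the class include this pair.

In the case of one more pair from this class, estimate the difference in the zero-point-corrected energy by the one in electronic energy; eight times out of ten the two lie within 0.3 kcal/mol; the lower member stays the lower in 63 of 65 pairs that can be ranked; one reaction energy alone shifts by 2.6 kcal/mol in the median, at least double the 0.1 kcal/mol of a difference; the counts compare one setting with the other and give no verdict on the harmonic treatment.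

For this pair the rule is off by 0.1 kcal/mol, a miss within the 0.3 kcal/mol that covers eight pairs in ten; and the 2-furyl member keeps the lower reaction energy from electronic energy to the zero-point-corrected energy.

How often such an estimate holds was counted on some computed cases of the class; for further cases it may hold less often.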